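`C/[N:8]=[CH:9]\N[CH:6](C)[CH:5](C)[NH2:2]`

A methyl group sits on N8, which is doubly bonded to C9. C9 holds one hydrogen and a nitrogen that links it to C6. C6 and C5 are neighbours, each with a methyl group and one hydrogen, and C5 also carries N2, an amino nitrogen with H2 as one of its two hydrogens. The reaction as drawn is `C/[N:8]=[CH:9]\N[CH:6](C)[CH:5](C)[NH2:2]>>C[NH:8][CH:9]1N[CH:6]1C.[H]/[N:2]=[CH:5]\C`.

Which bonds must change? C6-C9 forms and N8-H2 forms, while C6-C5 breaks and N2-H2 breaks. C5-N2 rises to a double bond and C9-N8 drops to a single bond. One product holds a three-membered ring with one nitrogen in it, and the other holds a carbon-nitrogen double bond. At the transition state the reacting atoms form a ring of six atoms: N2, H2, N8, C9, C6 and C5.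

What would one expect from these structures? The forecaster reasoned that the height of the barrier would come from cutting a carbon-carbon bond while a three-membered ring closes. It thought the methyl groups on C5 and C6 and the easy hydrogen shuttle between the two nitrogens would not make up for that cost. It reasoned that the electron push would begin at N2 and would have to reach N8 before H2 could be pulled across. The forecaster expected C6-C5 to change ahead of N8-H2, with the hydrogen transfer finishing late. The transition state should then resemble the products more than the reactant. The path should run in two stages, with carbon-carbon cleavage and ring closure ahead of the proton shift.

The level is B3LYP-D3(BJ)/def2-SVP in the gas phase and the energies are given in electronic energy, unless something else is named; a barrier is counted from the minimum at the reactant end of the path. Bond orders are Wiberg bond orders in the IAO basis.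

Where do C6-C9, N8-H2, C6-C5 and N2-H2 stand near the start of the stretch in which the bonds change? 1% into the stretch of the path in which the bonds change, the electronic energy at B3LYP-D3(BJ)/def2-SVP in the gas phase stands at 38.6 kcal/mol above the minimum at the reactant end of the path; C6-C9 is 2.28 Å long (bond order 0.02), N8-H2 is 2.02 Å long (0.04), C6-C5 is 1.80 Å long (0.86), N2-H2 is 1.02 Å long (0.88).

How high is the barrier at the top of the path? The calculation arrives at a barrier in electronic energy above the minimum at the reactant end of the path at B3LYP-D3(BJ)/def2-SVP in the gas phase that comes to 80.0 kcal/mol. Beside it stands a barrier in electronic energy above the minimum at the reactant end of the path at ωB97M-V/def2-TZVP//B3LYP-D3(BJ)/def2-SVP in the gas phase that comes to 86.9 kcal/mol. The blind forecast of 50.0 kcal/mol for the barrier in electronic energy above the minimum at the reactant end of the path at B3LYP-D3(BJ)/def2-SVP in the gas phase lies 30.0 kcal/mol under the calculated value.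

Where does the transition state lie? The transition state comes at 70% of the stretch of the path in which the bonds change. The blind forecast that the transition state would be late does not hold: judged by how far the bond changes have come, the transition state is central.

Do the bonds change together or one after the other? Along the path N2-H2 and N8-H2 change together. On the matter of sequence, the blind forecast that C6-C5 would change before N8-H2 along the path stays open: the calculation does not settle it. The forecast that the path would run in two stages does not hold: along the path the bonds change in one stage.

On the other side of the transition state, the bonds to read are again C6-C9, N8-H2, C6-C5 and N2-H2. 98% into the stretch of the path in which the bonds change, the electronic energy at B3LYP-D3(BJ)/def2-SVP in the gas phase stands at 57.4 kcal/mol above the minimum at the reactant end of the path; C6-C9 is 1.60 Å long (bond order 0.85), N8-H2 is 1.03 Å long (0.80), C6-C5 is 2.66 Å long (0.03), N2-H2 is 1.77 Å long (0.10). The point at 98% of that stretch is not the path's end: its energy stands 15.4 kcal/mol above the minimum at the product end of the path. The calculation finds a reaction energy of 42.0 kcal/mol in electronic energy between the minima at the two ends of the path at B3LYP-D3(BJ)/def2-SVP in the gas phase.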